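`CC[C@H:1]1[C:3](=O)[CH:9]=[C:2]1c1ccccc1`

Both paths start from one skeleton, a four-membered ring of C1, C2, C9 and C3. C3 carries the ketone oxygen, C2 carries the phenyl group, C1 carries the ethyl group and a hydrogen, and C9 is the ring CH, joined to C2 by the ring double bond. Drawn for the E-alkene path, the step is `CC[C@H:1]1[C:3](=O)[CH:9]=[C:2]1c1ccccc1>>CC/[CH:1]=[C:2](/c1ccccc1)[CH:9]=[C:3]=O`. Drawn for the Z-alkene path, it is `CC[C@@H:1]1[C:3](=O)[CH:9]=[C:2]1c1ccccc1>>CC/[CH:1]=[C:2](\c1ccccc1)[CH:9]=[C:3]=O`. The two reactant drawings carry opposite stereo marks at C1, and the connectivity is identical. They are mirror images, and either enantiomer can take either path.

Reading the bond changes off the drawings: C3-C1 breaks, and the ring opens to a chain. C3-C9 rises to a double bond, which leaves C3 doubly bonded to both C9 and the oxygen, a ketene end. C2-C1 rises to a double bond, and C9-C2 drops to a single bond. Note to self: the phenyl group, the ethyl group and the oxygen stay on their atoms, and none of their bonds is on the list of changes.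

The bond list is identical for the two paths. What separates them is the name of the new alkene: the double bond between C1 and C2 comes out as the E-alkene on one path and as the Z-alkene on the other.

So what is open? Does the name of the alkene change the height of the transition state, and by how much? Do the two open-chain products differ in energy? If the heights differ, does anything show at the breaking bond or on the two atoms at its ends?

Bond orders are Wiberg bond orders in the IAO basis and charges are IAO charges, at B3LYP-D3(BJ)/def2-SVP. Following each path from the ring toward the open chain, where does its transition state stand? The transition state is central in both paths.

On to the energies. What follows is electronic energy at ωB97M-V/def2-TZVP on geometries from B3LYP-D3(BJ)/def2-SVP in the gas phase wherever nothing else is named, with each barrier counted from the reactant at its lowest located minimum. The two ends of each path come up next, ring and open chain: the reaction energy in electronic energy between the reactant and the product, each at its lowest located minimum at ωB97M-V/def2-TZVP//B3LYP-D3(BJ)/def2-SVP in the gas phase on the E-alkene path, 3.1 kcal/mol, and that on the Z-alkene path, 2.7 kcal/mol, are about the same.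

Now the two transition states, the question the fork opened on. Going from the E-alkene path to the Z-alkene path lowers the barrier in electronic energy above the reactant at its lowest located minimum at ωB97M-V/def2-TZVP//B3LYP-D3(BJ)/def2-SVP in the gas phase by 2.5 kcal/mol, from 31.3 kcal/mol to 28.8 kcal/mol. For the verdict, the Z-alkene path is favoured over the E-alkene path, of the paths computed.

Back to the transition states themselves: what do the breaking bond and its end atoms, C3 and C1, look like on each path? The two paths are about the same in the C3-C1 distance, the charge on C3 and the charge on C1, all at the transition state.

Last item for my notes, the two barriers on the geometry level itself, where the barrier in electronic energy above the reactant at its lowest located minimum at B3LYP-D3(BJ)/def2-SVP in the gas phase on the Z-alkene path, 25.9 kcal/mol, is lower than that on the E-alkene path, 28.5 kcal/mol.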